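`Fc1ccc([C:1]#[N+:8][CH2-:9])cc1.C[C@@H](Cl)[CH:6]=[O:5]`

Two bonds have to be made, C1-C6 and C9-O5, and C6-O5 drops to a single bond, in this reaction as drawn: `Fc1ccc([C:1]#[N+:8][CH2-:9])cc1.C[C@@H](Cl)[CH:6]=[O:5]>>C[C@@H](Cl)[C@H:6]1[C:1](c2ccc(F)cc2)=[N:8][CH2:9][O:5]1`. The step drawn here, read from left to right, is a 1,3-dipolar cycloaddition of a nitrile ylide to a carbonyl group.

What do you have on the left? One molecule is `[CH2-:9][N+:8]#[C:1]c1ccc(F)cc1`, and you can read it as a chain of three atoms: C1, N8 and C9. C1 carries a phenyl ring with fluorine in the para position, and a triple bond joins it to N8. N8 bears the formal plus charge. C9, a methylene end, bears the formal minus charge. The partner is `C[C@@H](Cl)[CH:6]=[O:5]`, an aldehyde, with C6 as its carbonyl carbon and O5 as its oxygen. Besides its hydrogen, C6 carries a carbon with chlorine and a methyl group on it, and that carbon is drawn as one defined stereocentre.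

And on the right? You find one molecule, `C[C@@H](Cl)[C@@H:6]1[O:5][CH2:9][N:8]=[C:1]1c1ccc(F)cc1`, and it has no formal charges. How large is its new ring? Five atoms: O5, C9, N8, C1 and C6. The triple bond of the ylide is drawn there as a carbon-nitrogen double bond, and the aryl group stays on that ring carbon. What has become of C6? It now has four single bonds and is drawn with a defined configuration, which gives the product a second stereocentre.

The level is B3LYP-D3(BJ)/def2-SVP in the gas phase, for geometries and harmonic frequencies too; the two reaction energies told here are taken between the separate, relaxed molecules of the two sides, as the product side's energy less the reactant side's; in this class two molecules become one; 298.15 K, every species an ideal gas at 1 atm. For this step the calculation gives a reaction energy of -59.3 kcal/mol in electronic energy and of -39.2 kcal/mol in free energy: its correction is +20.1 kcal/mol. By itself the entropy term is +15.7 kcal/mol: of two molecules' translation and rotation only one molecule's is left in the product; the remaining +4.4 kcal/mol of the correction comes from zero-point energy and thermal enthalpy. Class aside, over 22,021 computed steps in which two molecules become one, none larger than 28 non-hydrogen atoms, the median of the corrections is +18.1 kcal/mol and four in five fall between +16.1 kcal/mol and +19.7 kcal/mol; without a class to go by, the estimate is the electronic reaction energy plus 18.1 kcal/mol, give or take 2.0 kcal/mol. That count is mostly of cycloadditions, though, and a whole class of any kind can lie outside its margin, often at about 15 kcal/mol. Counting this class alone, 51 steps give a median correction of +19.9 kcal/mol, four in five between +18.4 kcal/mol and +20.6 kcal/mol; this step lies inside that range. The reaction energy in free energy of a further step of this class is estimated by its electronic reaction energy plus 19.9 kcal/mol, the margin being 1.5 kcal/mol (how far that range reaches from its median); both margins are on the correction between the two kinds of energy, neither on the level's own error. On this step, by the count of molecules alone, -59.3 kcal/mol plus 18.1 kcal/mol gives -41.2 kcal/mol, 2.0 kcal/mol from the computed -39.2 kcal/mol: inside the count's margin of 2.0 kcal/mol. By the class's median, -59.3 kcal/mol plus 19.9 kcal/mol, the estimate for this step is -39.4 kcal/mol: a gap of 0.2 kcal/mol to the computed -39.2 kcal/mol, inside the class's margin of 1.5 kcal/mol; the nearer estimate is the class's.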